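Let me look at what is drawn. `CC(C)[C:1]#[N+:7][O-:9]` carries an isopropyl group on C1. C1 is joined to N7, N7 is joined to O9, and O9 carries nothing further. `C[C:3](C)=[CH2:8]` has two methyl groups on C3, and C8 is a bare methylene end. Each partner offers two ends, so there are two ways to join them.

I take the substituted carbon at oxygen path. C1-C8 forms, O9-C3 forms, C1-N7 drops to a double bond, and C8-C3 drops to a single bond. That closes the ring of `CC(C)[C:1]1=[N:7][O:9][C:3](C)(C)[CH2:8]1`. The substituted carbon at carbon path swaps the alkene ends. C1-C3 forms, O9-C8 forms, C1-N7 drops to a double bond, and C3-C8 drops to a single bond. That closes the ring of `CC(C)C1=NOCC1(C)C`. On both paths the reacting atoms form a ring of five atoms at the transition state.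

The forecaster reasoned that the two methyl groups would push electron density onto C8. That end should be the nucleophilic one. The forecaster reasoned that C1 would be the electrophilic end of the other partner and O9 the nucleophilic one. The natural match would then be C8 to C1 and C3 to O9. The forecaster also argued that C3 coming up to C1 would force the isopropyl group and the two methyl groups into the same region. C3 approaching the slim O9 should avoid that. The forecaster expected that the substituted carbon at oxygen path would have the lower barrier, since both effects would point the same way. The forecaster also guessed a size for the gap between the two barriers.

Before any barrier I fix the convention: unless something else is named, an energy here is an electronic energy at ωB97M-V/def2-TZVP on geometries from B3LYP-D3(BJ)/def2-SVP in the gas phase, and a barrier is counted from the separated molecules. On the two paths, the blind forecast that the substituted carbon at oxygen path would have the lower barrier holds: the barrier in electronic energy above the separated molecules at ωB97M-V/def2-TZVP//B3LYP-D3(BJ)/def2-SVP in the gas phase on the substituted carbon at oxygen path, 13.2 kcal/mol, is lower than that on the substituted carbon at carbon path, 17.6 kcal/mol. The blind forecast of 3.5 kcal/mol for the gap by which the substituted carbon at oxygen path would lie below the other, both barriers taken in electronic energy above the separated molecules at ωB97M-V/def2-TZVP//B3LYP-D3(BJ)/def2-SVP in the gas phase, came out 0.9 kcal/mol too small, which counts as a hit.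

I commit to that pair of barriers. The substituted carbon at oxygen path is favoured over the substituted carbon at carbon path, of the paths computed. In numbers, the barrier in electronic energy above the separated molecules at ωB97M-V/def2-TZVP//B3LYP-D3(BJ)/def2-SVP in the gas phase of the substituted carbon at carbon path lies 4.4 kcal/mol above that of the substituted carbon at oxygen path. I check the other method as well, and the barrier in electronic energy above the separated molecules at B3LYP-D3(BJ)/def2-SVP in the gas phase on the substituted carbon at oxygen path, 8.4 kcal/mol, is lower than that on the substituted carbon at carbon path, 12.8 kcal/mol. Now the ring products: the reaction energy in electronic energy between the separate, relaxed molecules of the two sides at ωB97M-V/def2-TZVP//B3LYP-D3(BJ)/def2-SVP in the gas phase on the substituted carbon at carbon path, -45.7 kcal/mol, is higher than that on the substituted carbon at oxygen path, -51.1 kcal/mol.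

Next I go inside the two transition states. I need my terms for that: by bond order is meant the Wiberg bond order in the IAO basis, by charge the IAO charge, at B3LYP-D3(BJ)/def2-SVP. The transition state is early in both paths. On the substituted carbon at oxygen path I take the new bonds one by one. C1-C8 has covered 29% of the way to its product bond order at the transition state of the substituted carbon at oxygen path, and O9-C3 has covered 20% of the way to its product bond order. I repeat that for the substituted carbon at carbon path. C1-C3 has covered 32% of the way to its product bond order at the transition state of the substituted carbon at carbon path, and O9-C8 has covered 27% of the way to its product bond order.

Then the charges. For the alkene carbons on the substituted carbon at oxygen path I find C3 with a charge of 0.08 e at the transition state of the substituted carbon at oxygen path and C8 with a charge of -0.33 e. On the substituted carbon at carbon path I find C3 with a charge of 0.01 e at the transition state of the substituted carbon at carbon path and C8 with a charge of -0.26 e. Now the atom that carries the isopropyl group: the charge on C1 at the transition state of the substituted carbon at oxygen path, 0.03 e, and that at the transition state of the substituted carbon at carbon path, 0.01 e, are about the same. Then the oxygen end: the charge on O9 at the transition state of the substituted carbon at carbon path, -0.32 e, is more positive than that at the transition state of the substituted carbon at oxygen path, -0.36 e.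

Does the barrier go along with the charge on O9 at the transition state?

In this pair the lower barrier in electronic energy above the separated molecules at ωB97M-V/def2-TZVP//B3LYP-D3(BJ)/def2-SVP in the gas phase goes with the more negative charge on O9 at the transition state.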